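Bonds to make and break in `C=[CH:7][CH:3](C)[C:9](N)=[O:6].[OH2:5]>>C=[CH:7][C:9](N)([OH:6])[CH:3](C)[OH:5]`: C9-C7, C3-O5 and O6-H5 form, C3-C7 and O5-H5 break. In this step, as in every member of its class, a carbon-carbon bond forms, a carbon-oxygen bond forms, a hydrogen-oxygen bond forms, a carbon-carbon bond breaks, a hydrogen-oxygen bond breaks and a carbon-oxygen double bond becomes a single bond; the members are steps that start from two molecules, all from a public data set and recomputed here. Membership goes by the changing bonds and by which of them share an atom, not by what else the molecules bear; the largest member has 10 non-hydrogen atoms. Now the two molecules, for when I come back to this. One is a primary amide, `C=[CH:7][CH:3](C)[C:9](N)=[O:6]`, and the other is water, `[OH2:5]`, which brings O5 and H5. In the amide, C9 is the carbonyl carbon: it carries the double bond to O6, an amino group and C3. Its neighbour C3 carries a methyl group, one hydrogen and C7. C7 is the inner carbon of a vinyl group, with one hydrogen and a double bond to a methylene end. Note the shape of the change: the vinyl group leaves C3 and ends up on the neighbouring C9, and water is split across C3 and O6. C9-O6 drops to a single bond. The product, `C=[CH:7][C:9](N)([OH:6])[CH:3](C)[OH:5]`, has two new hydroxyl groups on adjacent carbons: C9 now bears the vinyl group, the amino group and the hydroxyl of O6 and H5, and C3 bears the hydroxyl of O5 beside its methyl group and hydrogen. On geometries from B3LYP-D3(BJ)/def2-SVP throughout: electronic energies in the gas phase, with barriers from the separated molecules. Between M06-2X/def2-TZVP and ωB97M-V/def2-TZVP this step's barrier moves by -0.8 kcal/mol: from 77.2 kcal/mol to 76.4 kcal/mol. That move has a median of -0.2 kcal/mol in its class (33 steps computed alike) and runs from -0.8 kcal/mol to +0.6 kcal/mol in eight of ten: this step lies at the lower edge of that span. A small median move, -0.2 kcal/mol: the allowance is what to mind; for a next step computed alike expect the barrier at ωB97M-V/def2-TZVP within 0.8 kcal/mol of its barrier at M06-2X/def2-TZVP plus the class's median: eight of ten or more of the counted steps lay inside. With nothing added this step's barrier at M06-2X/def2-TZVP lies 0.8 kcal/mol from the one at ωB97M-V/def2-TZVP; the class's median brings it to 77.0 kcal/mol, which is 0.6 kcal/mol off: within the allowance. This step is itself among the 33 steps counted.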